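I start where the forecaster started. The forecaster could see the structures, the bonds that change, the level and the medium, and it could see no number of the calculation. I take the same seat and begin with the step as drawn: `COC(=O)[C@H]1[C@H]([N+](=O)[O-])[C@@:5]2(C)[N:6]=[N:9][C@@H:7]1[N:2]=[N:1]2>>COC(=O)[C@H]1[C@H]([N+](=O)[O-])[C:5](C)=[N:6][N:9]=[CH:7]1.[N:2]#[N:1]`.

As drawn, from left to right, this step is a retro-Diels-Alder loss of dinitrogen from the bicyclic adduct of an azine and an alkene.

I read the left side atom by atom. C5 carries the methyl group and is bound to N1 and N6. C7 carries a hydrogen and is bound to N2 and N9. N1 and N2 share a double bond, and that pair forms one bridge between C5 and C7. N6 and N9 share a double bond too, and that pair forms a second bridge. A third bridge runs through two saturated carbons: one bears the nitro group and is joined to C5, the other bears the ester group and is joined to C7.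

Now the right side. C5-N1 breaks. N2-C7 breaks. N1 and N2 leave as dinitrogen, so N1-N2 rises to a triple bond. C5-N6 rises to a double bond. C7-N9 rises to a double bond. N9-N6 drops to a single bond. The ring of the product has six atoms. All of that comes from the drawing alone. I commit to it and go on to what the forecaster made of it.

The forecaster reasoned that the stability of free dinitrogen would drive the step. It judged that the ester and nitro groups would neither stabilise nor destabilise the transition state by much. It guessed one figure for the barrier from these points. The forecaster expected both carbon-nitrogen bonds to stretch a good way beyond their reactant lengths. It expected C5-N1 to be the longer of the two because the methyl group made C5 tertiary. It reasoned that so exothermic a step would lean toward the reactant. The new pi systems should need a good deal of bond lengthening to begin. It concluded that the transition state would be central.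

Now I turn to the calculation. Energies are given in enthalpy at ωB97M-V/def2-TZVP//B3LYP-D3(BJ)/def2-SVP in the gas phase and a barrier is counted from the minimum at the reactant end of the path, unless something else is named. Where does the path end? The step comes with a reaction energy of -41.1 kcal/mol at ωB97M-V/def2-TZVP//B3LYP-D3(BJ)/def2-SVP in the gas phase, in enthalpy, between the minima at the two ends of the path. I settle that and ask about the medium next. At B3LYP-D3(BJ)/def2-SVP, in electronic energy, the SMD (solvation model based on density) continuum model of acetonitrile in place of the gas phase moves the barrier, counted from the reactant at its lowest located minimum, by 0.5 kcal/mol: the two values count as about the same. At B3LYP-D3(BJ)/def2-SVP, in electronic energy, the SMD (solvation model based on density) continuum model of toluene in place of the gas phase moves the barrier, counted from the reactant at its lowest located minimum, by 0.2 kcal/mol: the two values count as about the same. Now I want the height of the climb itself, one level after another. With the saddle point and the minima on both sides kept as optimised at B3LYP-D3(BJ)/def2-SVP, the barrier in enthalpy above the minimum at the reactant end of the path in the gas phase comes to 6.8 kcal/mol at B3LYP-D3(BJ)/def2-SVP, 6.4 kcal/mol at B3LYP/6-31G(d), 5.7 kcal/mol at B3LYP-D3(BJ)/def2-TZVP, 8.6 kcal/mol at M06-2X/def2-TZVP and 10.0 kcal/mol at ωB97M-V/def2-TZVP. On the height, the blind forecast of 18.0 kcal/mol for the barrier in enthalpy above the minimum at the reactant end of the path at ωB97M-V/def2-TZVP//B3LYP-D3(BJ)/def2-SVP in the gas phase proved 8.0 kcal/mol too high.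

Next I go to the geometry. How long are the two breaking bonds at the start? The optimised reactant has C5-N1 measuring 1.49 Å at the reactant end of the path, beside N2-C7 measuring 1.48 Å. Then I move to the saddle point and take one bond at a time. I begin with C5-N1 measuring 1.84 Å at the transition state. The forecast of 2.06 Å for C5-N1 proved 0.22 Å too long. The other breaking bond comes next, with N2-C7 measuring 1.77 Å. The forecast of 2.00 Å for N2-C7 proved 0.23 Å too long. C5-N1 at the transition state, 1.84 Å, is longer than N2-C7, 1.77 Å.

Lengths alone leave one question open. How far has the bonding moved at the saddle point? Bond orders are Wiberg bond orders in the IAO basis and charges are IAO charges, at B3LYP-D3(BJ)/def2-SVP. For the two breaking bonds I read a bond order of 0.55 for C5-N1 at the transition state and a bond order of 0.60 for N2-C7. Around the ring and in the leaving unit I read a bond order of 1.24 for C5-N6, a bond order of 2.34 for N1-N2 and a bond order of 1.25 for C7-N9. Beside them stands a bond order of 1.57 for N9-N6.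

I check the charge on the leaving nitrogens too. For one of them I set a charge of -0.11 e on N1 at the reactant end of the path beside a charge of -0.05 e on N1 at the transition state. For the other I set a charge of -0.09 e on N2 at the reactant end of the path beside a charge of -0.03 e on N2 at the transition state.

Now I put the bond orders on a scale. C5-N1 stands at 43% of its change in bond order, and N2-C7 stands at 38% of its change in bond order. On average the two breaking bonds stand at 40% of their change in bond order. The saddle point has a synchronicity of 0.94 at the transition state. C5-N1 and N2-C7 are about equally far along at the transition state. The path has a single stage. As for where the saddle point sits, the blind forecast that the transition state would be central holds: the saddle point is central.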